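The molecule `C1CCN(/[CH:4]=[CH:5]/[O:2][CH2:3][CH:7]=[CH2:9])C1` has a tertiary amine nitrogen bonded directly to C4, one of the two carbons of a double bond; the other carbon of that double bond, C5, carries the ether oxygen O2. C4 and C5 each bear one hydrogen, and the nitrogen and O2 are drawn trans across the double bond. The nitrogen belongs to a pyrrolidine ring. That ring is saturated and holds five atoms, one nitrogen and four carbons. On its other side O2 is bonded to C3, a methylene carbon, and C3 is bonded to C7, which bears one hydrogen and is doubly bonded to the methylene end C9. The chain thus runs through six atoms, C4, C5, O2, C3, C7 and C9, with a double bond at each end. The pyrrolidine ring is the one substituent on these six atoms; all their remaining positions carry hydrogen.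

In the rearrangement, written as `C1CCN(/[CH:4]=[CH:5]/[O:2][CH2:3][CH:7]=[CH2:9])C1>>C1CCN([C@@H:4]([CH2:9][CH:7]=[CH2:3])[CH:5]=[O:2])C1`, the two ends of this chain join: a new bond C4-C9 forms, and O2-C3 breaks. The six atoms make up a ring at the transition state, and that ring is a chair. Around it the other four bonds change: C5-O2 rises to a double bond, C3-C7 rises to a double bond, C4-C5 drops to a single bond, and C7-C9 drops to a single bond.

The product `C1CCN([C@@H:4]([CH2:9][CH:7]=[CH2:3])[CH:5]=[O:2])C1` is an aldehyde, with C5 as the carbonyl carbon and O2 as its oxygen. C4 stands next to the carbonyl and carries four different groups: the pyrrolidine nitrogen, which stays on C4, the aldehyde carbon C5, one hydrogen, and C9. The three-carbon unit C3, C7, C9 is bonded to O2 through C3 in the reactant and to C4 through C9 in the product, and C3 is now the methylene end of its double bond. C4 is a stereocentre, drawn with one configuration. For this reaction's class there is a card, counted over 53 reactions that we computed ourselves; as drawn, each is a Claisen-type [3,3]-sigmatropic rearrangement of an allyl vinyl or allyl aryl ether, sulfide or amine, and each has a path that joins its two ends; all of them are computed here along the path that passes through a chair-shaped saddle point, start from a 1-substituted allyl vinyl ether, and vary in the (E) group on the end carbon of the vinyl part. The level is ωB97M-V/def2-TZVP//B3LYP-D3(BJ)/def2-SVP in the gas phase, the energies are electronic, and a barrier counts from the minimum at the reactant end of the path. On the card the middle eight tenths of the barriers run from 28.3 kcal/mol to 32.2 kcal/mol, around a median of 30.5 kcal/mol. As an estimate for a member left out, the median of the others has a mean absolute error of 1.0 kcal/mol; for 79% of the members it lies within two kcal/mol. Left out in its turn, this reaction is given 30.5 kcal/mol. The calculation gives a barrier of 27.8 kcal/mol. Among the card's barriers this one lies under the lower end of the span that holds eight of ten. The estimate is 2.7 kcal/mol too high; this miss is larger than the card's mean error, 1.0 kcal/mol. At the saddle point, for C4-C9 eight of ten of the card's reactions have 2.35 Å to 2.40 Å, the card estimates 2.36 Å, and the calculation gives 2.51 Å; for O2-C3 eight of ten of the card's reactions have 1.92 Å to 1.98 Å, the card estimates 1.95 Å, and the calculation gives 2.03 Å. As judged by how far its bonds have changed, the saddle point is central.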